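The forecaster could see the drawn structures, the list of bonds that change, and the level and medium of the calculation; it could see no energy, no length and no bond order. The structures are these. The reactant `[H]/N=[C:1]1/[N:9](C)[CH:2]1[CH:8](C)C` holds a ring of three atoms, C1, N9 and C2. C1 bears an exocyclic imine group, N9 a methyl group, and C2 the isopropyl carbon C8. In the product `[H]/N=[C:1](/[CH:2]=[N:9]/C)[CH:8](C)C` the ring is gone. Set side by side, the two drawings show that C1-N9 breaks, C8-C2 breaks, C8-C1 forms, and C2-N9 rises to a double bond. The reacting atoms at the saddle point form a ring of four atoms.

From these drawings the forecaster reasoned that the ring opening is coupled to a shift of the isopropyl group from one ring carbon to its neighbour. It reasoned that a lengthening C1-N9 would leave nitrogen with electrons to push toward C2, and that C1 would then be able to accept the migrating carbon. The forecaster pictured a bridged arrangement in which C8 would stand roughly as near to C1 as to C2. The forecaster argued that a secondary carbon should migrate willingly, and that the methyl group on nitrogen should ease the weakening of C1-N9. The forecaster thought that the imine group on C1 would support the electron deficiency there only poorly. It expected release of the ring's stored energy and new conjugation in the product to help, but it expected a neutral process in the gas phase to keep the barrier high without being extreme. For the geometry, C1-N9 was expected to be well stretched though not wholly broken, and C8-C1 was expected to be somewhat longer than that, since the forecaster thought that migration would come slightly behind ring opening. Weighing the drive of the reaction against the need to build the bridge, the forecaster concluded that the transition state should be central.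

Now the calculation, geometry first. The saddle point shows C8-C2 at 1.96 Å and C1-N9 at 2.37 Å and C8-C1 at 2.31 Å at the transition state. C8 thus stands nearer to C2 than to C1, so the bridge is less even than the forecaster pictured. For what these distances mean electronically a convention is needed: by bond order is meant the Wiberg bond order in the IAO basis, by charge the IAO charge, at B3LYP-D3(BJ)/def2-SVP on the data set's geometries. The calculation gives a bond order of 0.44 for C8-C2 at the transition state, a bond order of 0.17 for C1-N9 and a bond order of 0.27 for C8-C1. The bond between C2 and N9 is described by a bond order of 1.44 for C2-N9. On how far each bond has come: C1-N9 stands at 86% of its change in bond order, and C8-C2 stands at 56% of its change in bond order. For the new bond, C8-C1 stands at 28% of its change in bond order. Over all of them, the three forming and breaking bonds have made 57% of their change in bond order on average. The charges found are 0.25 e on C1 and -0.49 e on N9.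

The energies need their convention as well: what follows is electronic energy at B3LYP-D3/TZVP in the gas phase wherever nothing else is named, with each barrier counted from the reactant as the data set optimised it on its own. The RGD1 data set gives the energies, at B3LYP-D3/TZVP; ours, on the set's geometries, are the bond orders and charges, at B3LYP-D3(BJ)/def2-SVP; the set assigned the saddle point to this reaction with a trained classifier, and it reports no path followed from it at a DFT level. The data set lists this step in the opposite direction: the side told here as the reactant is the one that it lists as the product, and the barrier told here is counted from the data set's own energies of the saddle point and of that side. The calculation gives a barrier in electronic energy at B3LYP-D3/TZVP in the gas phase (above the reactant as the data set optimised it on its own) that comes to 63.9 kcal/mol. Between the two sides it gives a -22.8 kcal/mol reaction energy in electronic energy at B3LYP-D3/TZVP in the gas phase (between the molecules of the two sides, each as the data set optimised it on its own). For the way back it gives a reverse barrier in electronic energy at B3LYP-D3/TZVP in the gas phase (above the product as the data set optimised it on its own) that comes to 86.6 kcal/mol.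

The verdicts can be taken item by item. On the barrier: the blind forecast of 40.0 kcal/mol for the barrier in electronic energy at B3LYP-D3/TZVP in the gas phase (above the reactant as the data set optimised it on its own) lies 23.9 kcal/mol under the calculated value. On the breaking ring bond: the blind forecast of 2.05 Å for C1-N9 at the transition state is 0.32 Å shorter than the calculated value. On the forming bond: the forecast of 2.15 Å for C8-C1 is 0.16 Å shorter than the calculated value. On the position of the saddle point: the blind forecast that the transition state would be central holds: the saddle point is central.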